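Student: Here is the step as drawn, `C[C:9]1([OH:8])OC[C:5](=O)[NH:6]1>>[H]/[N:6]=[C:9](\C)OC[C:5](=O)[OH:8]`; of the three places along the path, is the oxygen atom of the hydroxyl group most negative at the transition state?

Tutor: The reactant `C[C:9]1([OH:8])OC[C:5](=O)[NH:6]1` is a five-membered ring that holds an amide group, an ether oxygen and a carbon bearing a methyl and a hydroxyl group. The product `[H]/[N:6]=[C:9](\C)OC[C:5](=O)[OH:8]` is an open chain with an imidate end and a carboxylic acid end. C5-O8 forms, N6-C5 breaks and C9-O8 breaks.

The IAO charges on the labelled atoms, at B3LYP-D3(BJ)/def2-SVP, in e, each at the reactant end of the path, at the transition state and at the product end: C5 0.42, 0.47, 0.52; N6 -0.36, -0.36, -0.51; C9 0.50, 0.48, 0.36; O8 -0.54, -0.74, -0.46.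

O8 is the hydroxyl oxygen that sits on the ring carbon next to the methyl group and belongs to the acid group of the product, and O8 is more negative at the transition state than at either end of the path: by 0.20 e than at the reactant end, by 0.28 e than at the product end. Signs left aside, there is more charge on the labelled atoms at the transition state than at the reactant end of the path or at the product end.

Once more in the order reactant end of the path, transition state, product end, the bonds that change have these Wiberg orders (IAO basis, at B3LYP-D3(BJ)/def2-SVP): C5-O8 0.01, 0.39, 1.10; N6-C5 1.17, 0.79, 0.01; C9-O8 0.95, 0.25, 0.00; C9-N6 0.97, 1.33, 1.84.

C9-O8 joins the hydroxyl oxygen to the methyl-bearing ring carbon, N6-C5 is the amide bond of the ring, and at the transition state C9-O8, which breaks, has gone through 74% of its change in bond order, the most among the bonds that form or break, and N6-C5, which breaks, through 33%, the least. Over the bonds that form or break (C5-O8, N6-C5 and C9-O8), and not over those that only change their order, the synchronicity at the transition state comes to 0.72; at 1 all of them would have gone through the same share of their change in bond order. Added up over the changing bonds that end at one atom, the Wiberg orders at the reactant end of the path, at the transition state and at the product end come to: O8 (C5-O8 and C9-O8): 0.96, 0.64, 1.10, lowest at the transition state. Of every 100 labelled atoms, in the steps computed for this set as this one was, that have two or more changing bonds and are more negative at the transition state than at either end of the path, the sum of these bonds' orders is lowest at the transition state, by 0.10 or more against both ends, in 95, neither lowest nor highest by that much in 5, and highest in 0; O8 is one of the 95 with the lowest sum at the transition state.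

The reacting atoms C5, N6, C9 and O8 form a ring of four atoms at the transition state, and for the passage of the hydroxyl group across it the calculation gives a barrier of 56.7 kcal/mol in electronic energy above the minimum at the reactant end of the path at ωB97M-V/def2-TZVP//B3LYP-D3(BJ)/def2-SVP in the gas phase.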